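`N#C/[CH:9]=[CH:5]/[CH:8]=[CH2:1].CC1(C)CC(C)(C)[C:4]1=[S:6]`

The bonds to make are C1-C4 and C9-S6, and this is the reaction they belong to: `N#C/[CH:9]=[CH:5]/[CH:8]=[CH2:1].CC1(C)CC(C)(C)[C:4]1=[S:6]>>CC1(C)CC(C)(C)[C:4]12[CH2:1][CH:8]=[CH:5][C@@H:9](C#N)[S:6]2`. C1 is the methylene end of the diene, C9 is the carbon that carries the cyano group, and C4 and S6 are the two atoms of the thiocarbonyl group. The thiocarbonyl partner is a ring of four carbons, with two methyl groups on each of two ring carbons. Two bonds form, and the drawing asks for more: in the same step, C4-S6 drops to a single bond, C1-C8 drops to a single bond, C5-C9 drops to a single bond and C8-C5 rises to a double bond. As drawn, from left to right, this step is a hetero-Diels-Alder reaction of a diene with a thiocarbonyl compound.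

How high is the saddle point of this step? And how many numbers can go by that name, once we ask which energy, which level and which medium we mean? We need a convention to start from. The level is ωB97M-V/def2-TZVP//B3LYP-D3(BJ)/def2-SVP in the gas phase, the energies are given in electronic energy and a barrier is counted from the separated molecules, unless something else is named. With that settled, the calculation finds a barrier of 21.7 kcal/mol in electronic energy above the separated molecules at ωB97M-V/def2-TZVP//B3LYP-D3(BJ)/def2-SVP in the gas phase.

What happens as we leave the bare electronic energy and walk through the other kinds, one at a time? With zero-point energy included, we arrive at a barrier of 23.5 kcal/mol in electronic energy with zero-point energy above the separated molecules at ωB97M-V/def2-TZVP//B3LYP-D3(BJ)/def2-SVP in the gas phase. Enthalpy is the next kind on the board, and there we write down a barrier of 22.5 kcal/mol in enthalpy above the separated molecules at ωB97M-V/def2-TZVP//B3LYP-D3(BJ)/def2-SVP in the gas phase. Then comes free energy, where we have a barrier of 37.5 kcal/mol in free energy (harmonic, 1 atm) above the separated molecules at ωB97M-V/def2-TZVP//B3LYP-D3(BJ)/def2-SVP in the gas phase.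

The low modes deserve a word of their own. The treatment after Grimme gives each vibration an entropy between that of a harmonic oscillator and that of a free rotor, closer to the rotor the softer the vibration, and it leaves zero-point energy and enthalpy harmonic. That treatment brings us to a barrier of 37.9 kcal/mol in free energy (low modes after Grimme, 1 atm) above the separated molecules at ωB97M-V/def2-TZVP//B3LYP-D3(BJ)/def2-SVP in the gas phase.

The standard state remains. With harmonic vibrations we now have a barrier of 35.6 kcal/mol in free energy (harmonic, 1 M) above the separated molecules at ωB97M-V/def2-TZVP//B3LYP-D3(BJ)/def2-SVP in the gas phase. With the Grimme treatment the entry is a barrier of 36.0 kcal/mol in free energy (low modes after Grimme, 1 M) above the separated molecules at ωB97M-V/def2-TZVP//B3LYP-D3(BJ)/def2-SVP in the gas phase.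

Now we turn to the level of theory, and keeping the structures of the saddle point and of the minima on both sides as B3LYP-D3(BJ)/def2-SVP gave them, the barrier in electronic energy above the separated molecules in the gas phase is 15.3 kcal/mol at B3LYP-D3(BJ)/def2-SVP, 16.4 kcal/mol at B3LYP-D3(BJ)/6-31G(d), 16.9 kcal/mol at PBE0-D3(BJ)/def2-TZVP and 21.7 kcal/mol at ωB97M-V/def2-TZVP. Set against the level that made the geometries, in electronic energy in the gas phase, the change from B3LYP-D3(BJ)/def2-SVP to B3LYP-D3(BJ)/6-31G(d)//B3LYP-D3(BJ)/def2-SVP raises the barrier, counted from the separated molecules, by 1.1 kcal/mol. The second comparison of this kind runs the same way: in electronic energy in the gas phase, the change from B3LYP-D3(BJ)/def2-SVP to PBE0-D3(BJ)/def2-TZVP//B3LYP-D3(BJ)/def2-SVP raises the barrier, counted from the separated molecules, by 1.6 kcal/mol.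

The medium comes next, on the geometry's own level. For the toluene continua, at B3LYP-D3(BJ)/def2-SVP, in electronic energy, a conductor-like polarizable continuum model of toluene in place of the gas phase moves the barrier, counted from the separated molecules, by 0.4 kcal/mol: the two values count as about the same. The second toluene model reads differently: at B3LYP-D3(BJ)/def2-SVP, in electronic energy, the SMD (solvation model based on density) continuum model of toluene in place of the gas phase raises the barrier, counted from the separated molecules, by 1.7 kcal/mol. For the acetonitrile continua, at B3LYP-D3(BJ)/def2-SVP, in electronic energy, a conductor-like polarizable continuum model of acetonitrile in place of the gas phase moves the barrier, counted from the separated molecules, by 0.6 kcal/mol: the two values count as about the same. With the other acetonitrile model, at B3LYP-D3(BJ)/def2-SVP, in electronic energy, the SMD (solvation model based on density) continuum model of acetonitrile in place of the gas phase raises the barrier, counted from the separated molecules, by 1.1 kcal/mol.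

Where does the step lead? The path ends with a reaction energy that comes to -23.8 kcal/mol in electronic energy between the minima at the two ends of the path at B3LYP-D3(BJ)/def2-SVP in the gas phase. The board closes with a reaction energy that comes to -28.5 kcal/mol in electronic energy between the minima at the two ends of the path at ωB97M-V/def2-TZVP//B3LYP-D3(BJ)/def2-SVP in the gas phase.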